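On one side stands `Cl[C:3]([CH:8]=[C:9]=[O:4])=[O:5]`: the ketene carbon C9 bears O4 and sits next to C8, and C8 links it to C3, which carries chlorine and O5. On the other side stands `N#Cc1cccc([CH:2]=[O:7])c1`: the aldehyde carbon C2 carries O7 and an aryl ring, with a cyano group meta to it. The step as drawn is `Cl[C:3]([CH:8]=[C:9]=[O:4])=[O:5].N#Cc1cccc([CH:2]=[O:7])c1>>N#Cc1cccc([C@H:2]2[O:5][C:3](Cl)=[CH:8][C:9](=[O:4])[O:7]2)c1`.

As drawn, from left to right, this step is a [4+2] cycloaddition of an alpha-oxoketene with a carbonyl compound to a 1,3-dioxin-4-one.

Which bonds change? Two bonds form: O5-C2 and C9-O7. C3-C8 rises to a double bond. O5-C3 drops to a single bond, C8-C9 drops to a single bond and C2-O7 drops to a single bond. The ring of the product holds six atoms: C2, O5, C3, C8, C9 and O7.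

What would one expect from the structures? The forecaster reasoned that C9 would be the electrophilic centre. It expected the in-plane lone pairs of O5 and O7 to be used, which should make the barrier low. The forecaster argued that the chlorine on C3 would make C9 more electrophilic but would weaken O5 as a donor. The cyano group was expected to slow the attack of O7 on C9 and to make C2 more electrophilic. The forecaster concluded that the barrier would end up somewhat above that of an aliphatic aldehyde. For the overall energy, the forecaster reasoned that two pi bonds would be traded for two new carbon-oxygen sigma bonds. It expected a clearly downhill step. The lost conjugation of the aldehyde with the aryl ring should temper that gain.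

How high is the barrier? For what follows, barriers are counted from the separated molecules; unless something else is named they are given in electronic energy, in the gas phase, at ωB97M-V/def2-TZVP//B3LYP-D3(BJ)/def2-SVP. The calculation arrives at a barrier in electronic energy above the separated molecules at ωB97M-V/def2-TZVP//B3LYP-D3(BJ)/def2-SVP in the gas phase that comes to 5.3 kcal/mol.

The blind forecast of 12.0 kcal/mol for the barrier in electronic energy above the separated molecules at ωB97M-V/def2-TZVP//B3LYP-D3(BJ)/def2-SVP in the gas phase came out 6.7 kcal/mol too high.

What do the other kinds of energy say? Zero-point energy is the energy that the vibrations of a molecule keep even at absolute zero. With this term the saddle point shows a barrier in electronic energy with zero-point energy above the separated molecules at ωB97M-V/def2-TZVP//B3LYP-D3(BJ)/def2-SVP in the gas phase that comes to 7.1 kcal/mol. Enthalpy comes next, with a barrier in enthalpy above the separated molecules at ωB97M-V/def2-TZVP//B3LYP-D3(BJ)/def2-SVP in the gas phase that comes to 6.6 kcal/mol. Free energy brings a barrier in free energy (harmonic, 1 atm) above the separated molecules at ωB97M-V/def2-TZVP//B3LYP-D3(BJ)/def2-SVP in the gas phase that comes to 20.0 kcal/mol. Treating the low modes after Grimme brings a barrier in free energy (low modes after Grimme, 1 atm) above the separated molecules at ωB97M-V/def2-TZVP//B3LYP-D3(BJ)/def2-SVP in the gas phase that comes to 21.3 kcal/mol. The switch of standard state yields a barrier in free energy (harmonic, 1 M) above the separated molecules at ωB97M-V/def2-TZVP//B3LYP-D3(BJ)/def2-SVP in the gas phase that comes to 18.1 kcal/mol. The same switch on the Grimme treatment yields a barrier in free energy (low modes after Grimme, 1 M) above the separated molecules at ωB97M-V/def2-TZVP//B3LYP-D3(BJ)/def2-SVP in the gas phase that comes to 19.4 kcal/mol.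

Where does the step lead? The step ends with a -11.9 kcal/mol reaction energy in electronic energy between the minima at the two ends of the path at ωB97M-V/def2-TZVP//B3LYP-D3(BJ)/def2-SVP in the gas phase. The same path carries a -8.2 kcal/mol reaction energy in electronic energy between the minima at the two ends of the path at B3LYP-D3(BJ)/def2-SVP in the gas phase. The full step has a -17.5 kcal/mol reaction energy in electronic energy between the separate, relaxed molecules of the two sides at ωB97M-V/def2-TZVP//B3LYP-D3(BJ)/def2-SVP in the gas phase.

The blind forecast of -21.0 kcal/mol for the reaction energy in electronic energy between the separate, relaxed molecules of the two sides at ωB97M-V/def2-TZVP//B3LYP-D3(BJ)/def2-SVP in the gas phase came out 3.5 kcal/mol too low.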